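`Br[C:4]#[N+:9][O-:2].FC(F)(F)[N:5]=[CH2:8]`

The question: what does exchanging the trifluoromethyl group on N5 for a cyanomethyl group do to the barrier and the transition state of the ring-forming step `Br[C:4]#[N+:9][O-:2].FC(F)(F)[N:5]=[CH2:8]>>FC(F)(F)[N:5]1[C:4](Br)=[N:9][O:2][CH2:8]1`?

As drawn, the shared molecule `[O-:2][N+:9]#[C:4]Br` carries bromine on C4 and has O2 at its other end. The imine is `[CH2:8]=[N:5]C(F)(F)F` in the trifluoromethyl member and `[CH2:8]=[N:5]CC#N` in the cyanomethyl member. In both imines the varied group is bonded directly to N5, and C8 is a methylene end joined to N5 by a double bond. Two bonds form, C4-N5 and O2-C8, while C4-N9 drops from a triple to a double bond and N5-C8 drops to a single bond. The group sits on an atom that gains a bond, and next to C8, the atom that gains the other one. The products, `FC(F)(F)[N:5]1[CH2:8][O:2][N:9]=[C:4]1Br` and `N#CC[N:5]1[CH2:8][O:2][N:9]=[C:4]1Br`, each hold a five-membered ring with the group on N5 and bromine on C4.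

How high is the barrier in each member? Does the exchange show at C4-N5, the bond on the substituted atom, at O2-C8, the bond one atom further off, or at both?

Barriers are counted from the separated molecules; unless something else is named they are given in electronic energy, in the gas phase, at ωB97M-V/def2-TZVP//B3LYP-D3(BJ)/def2-SVP. In the calculation, from the trifluoromethyl member to the cyanomethyl member the barrier in electronic energy above the separated molecules at ωB97M-V/def2-TZVP//B3LYP-D3(BJ)/def2-SVP in the gas phase goes up by 2.8 kcal/mol, from 8.5 kcal/mol to 11.3 kcal/mol.

Now the transition state of each member, where the reacting atoms form a ring of five atoms. Bond orders are Wiberg bond orders in the IAO basis, at B3LYP-D3(BJ)/def2-SVP. Along the reaction path, the transition state is early in both members.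

The exchange was made on N5, and the bond to ask about now is C4-N5. At this bond, C4-N5 at the transition state of the trifluoromethyl member, 2.14 Å, is longer than that bond at the transition state of the cyanomethyl member, 2.08 Å. In bond order, the share of its change in bond order that C4-N5 has made at the transition state of the trifluoromethyl member, 26%, and that at the transition state of the cyanomethyl member, 27%, are about the same.

O2-C8 is the other new bond, and it closes the ring at C8, the neighbour of N5. For this bond, O2-C8 at the transition state of the trifluoromethyl member, 2.17 Å, is shorter than that bond at the transition state of the cyanomethyl member, 2.35 Å, and the share of its change in bond order that O2-C8 has made at the transition state of the cyanomethyl member, 20%, is smaller than that at the transition state of the trifluoromethyl member, 27%. Inside the trifluoromethyl member, O2-C8 and C4-N5 are about equally far along at the transition state of the trifluoromethyl member.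

Where does the step end? For the whole step, the reaction energy in electronic energy between the separate, relaxed molecules of the two sides at ωB97M-V/def2-TZVP//B3LYP-D3(BJ)/def2-SVP in the gas phase for the trifluoromethyl member, -48.0 kcal/mol, is higher than that for the cyanomethyl member, -49.5 kcal/mol. The calculation also holds a second set of barriers, and there the barrier in electronic energy above the separated molecules at B3LYP-D3(BJ)/def2-SVP in the gas phase for the cyanomethyl member, 6.5 kcal/mol, is higher than that for the trifluoromethyl member, 5.3 kcal/mol.

Which distance at the transition state goes with the barrier in this pair?

In this pair the lower barrier in electronic energy above the separated molecules at ωB97M-V/def2-TZVP//B3LYP-D3(BJ)/def2-SVP in the gas phase goes with the shorter O2-C8 distance at the transition state.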